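`C[C@H:5](OC(F)(F)F)[C:1](=O)[CH:6]=[N+:4]=[N-:9]`

C5-C6 has to form. C5-C1 has to break, and C6-N4 has to break as well. C1-C6 rises to a double bond. N4-N9 ends up as the triple bond of a free nitrogen molecule. That is my list, and I keep it beside the full scheme: `C[C@H:5](OC(F)(F)F)[C:1](=O)[CH:6]=[N+:4]=[N-:9]>>C[C@H:5](OC(F)(F)F)[CH:6]=[C:1]=O.[N:4]#[N:9]`.

Now I read the atoms. C1 is the carbonyl carbon. On one side it holds C5, which carries a methyl group, a trifluoromethoxy group and one hydrogen. On the other side it holds C6, which carries one hydrogen and the diazo group. In that group N4 is bonded to C6, and N9 is the end atom. C6 gives up N4 and takes up C5 in the same step. C1 gives up C5 and keeps its oxygen. The reactant `C[C@H:5](OC(F)(F)F)[C:1](=O)[CH:6]=[N+:4]=[N-:9]` gives two products. One is `N#N`. The other is `C[C@@H:5]([CH:6]=[C:1]=O)OC(F)(F)F`, where C6 is doubly bonded to C1 and C1 is doubly bonded to oxygen.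

I have the structures settled. Three things are open. How high is the barrier? Where on the path does the transition state lie? Do the bonds change together or one after the other?

I fix my terms now, ahead of any number. Barriers are counted from the minimum at the reactant end of the path; unless something else is named they are given in electronic energy, in the gas phase, at B3LYP-D3(BJ)/def2-SVP. Bond orders are Wiberg bond orders in the IAO basis and charges are IAO charges.

I walk from the reactant end straight to the saddle point. Three bonds are the ones to look at there: C5-C6, C5-C1 and C6-N4. 36% into the stretch of the path in which the bonds change, the electronic energy at B3LYP-D3(BJ)/def2-SVP in the gas phase stands at 45.4 kcal/mol above the minimum at the reactant end of the path; C5-C6 is 2.23 Å long (bond order 0.18), C5-C1 is 1.65 Å long (0.71), C6-N4 is 2.13 Å long (0.24).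

That settles the location. The transition state lies at 36% of the stretch of the path in which the bonds change, and judged by how far the bond changes have come, the transition state is central.

Next, the height of the climb. The climb comes out as a 45.4 kcal/mol barrier in electronic energy above the minimum at the reactant end of the path at B3LYP-D3(BJ)/def2-SVP in the gas phase. A second calculation gives a 37.0 kcal/mol barrier in electronic energy above the minimum at the reactant end of the path at ωB97M-V/def2-TZVP//B3LYP-D3(BJ)/def2-SVP in the gas phase.

Now the sequence. Which bond moves first? I take C6-N4 as my reference and compare each of the other two with it. Along the path C5-C6 lags behind C6-N4, and along the path C6-N4 changes before C5-C1. I also want the shape of the whole route. The path has a single stage.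

One question is left to me: what do the same three bonds look like on the far side of the saddle point? I keep walking toward the products. C5 is the atom to watch, with C1 on one side and C6 on the other. 77% into the stretch of the path in which the bonds change, the electronic energy at B3LYP-D3(BJ)/def2-SVP in the gas phase stands at 19.5 kcal/mol above the minimum at the reactant end of the path; C5-C6 is 1.85 Å long (bond order 0.68), C5-C1 is 2.04 Å long (0.19), C6-N4 is 2.69 Å long (0.01).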